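`FC(F)(F)[C:5]#[N+:1][S-:8].CO[C@@H](C)[CH:9]=[O:3]`

You have two bonds to make here, C5-O3 and S8-C9, and this is the reaction that makes them: `FC(F)(F)[C:5]#[N+:1][S-:8].CO[C@@H](C)[CH:9]=[O:3]>>CO[C@@H](C)[C@@H:9]1[S:8][N:1]=[C:5](C(F)(F)F)[O:3]1`. The step drawn here, read from left to right, is a 1,3-dipolar cycloaddition of a nitrile sulfide to a carbonyl group.

What stands on the left? One molecule is the nitrile sulfide, a chain of C5, N1 and S8. N1 carries a formal positive charge and S8 a formal negative charge, while C5 bears the trifluoromethyl group. The other molecule is an aldehyde, with C9 and O3 as its carbonyl group. C9 carries a hydrogen and a methoxyethyl group, and the methoxy-bearing carbon of that group is a stereocentre.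

What stands on the right? You find one molecule, with no formal charges as drawn and with a five-membered ring. The ring runs from O3 to C5, on to N1 and S8, then to C9 and back to O3.

And what is broken? No pair of bonded atoms comes apart in this drawing. O3-C9 drops to a single bond. C5-N1 is drawn triple on the left and double on the right. What has C9 become? It is a stereocentre in the product, drawn with a defined configuration, and it carries both S8 and O3.

Throughout this class two molecules become one; a single level serves throughout, B3LYP-D3(BJ)/def2-SVP in the gas phase, for geometries and harmonic frequencies too; a reaction energy here is the product side's energy less the reactant side's, taken between the separate, relaxed molecules of the two sides. The electronic reaction energy of this step, -41.7 kcal/mol, becomes -37.7 kcal/mol with zero-point energy: the correction amounts to +4.0 kcal/mol. Zero-point energy is what vibrations hold even at absolute zero; two molecules end as one, so free motion has turned into further vibrations, and the product side holds more zero-point energy. Over 22,029 computed steps of every class in which two molecules become one (up to 28 non-hydrogen atoms), around a median of +4.5 kcal/mol, four in five of the corrections lie from +3.4 kcal/mol to +5.6 kcal/mol; for a step whose class is not counted, that gives: electronic reaction energy plus 4.5 kcal/mol, margin 1.1 kcal/mol. That margin comes from the classes counted, most of them cycloadditions, and holds less often outside them. In this class by itself 63 steps are counted: a median correction of +3.7 kcal/mol, with four in five from +3.1 kcal/mol to +4.6 kcal/mol; this step's own correction lies inside that range. On a further step of the class the estimate of the reaction energy with zero-point energy is its electronic reaction energy plus 3.7 kcal/mol, give or take 0.9 kcal/mol, that range's farthest reach from its median; a margin here is on the correction alone, not on the reaction energy's own accuracy. For this step the count of molecules alone leads to -37.2 kcal/mol, the calculation to -37.7 kcal/mol: a gap of 0.5 kcal/mol, inside the count's margin of 1.1 kcal/mol. The class's rule yields -41.7 kcal/mol plus 3.7 kcal/mol, that is -38.0 kcal/mol, and leaves 0.3 kcal/mol to the computed -37.7 kcal/mol: inside the class's margin of 0.9 kcal/mol; on this step the class's rule is the closer of the two. On the same geometries the more reliable ωB97M-V/def2-TZVP gives this step an electronic reaction energy of -50.4 kcal/mol.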